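We begin at the reactant end of the path, with every bond as drawn: `COC(=O)C[NH2+:1][BH3-:4].C1CC1[N:3]=[CH2:7]>>COC(=O)C[NH:1][BH2:4].C1CC1[NH:3][CH3:7]`. As drawn, from left to right, this step is a transfer of two hydrogens from an amine borane to an imine.

On the left stands `[BH3-:4][NH2+:1]CC(=O)OC`. Its N1 carries a formal plus charge and holds H1, one further hydrogen and a methylene group that leads to the ester group. B4 sits on N1, carries a formal minus charge and holds H4 and two further hydrogens. Its partner is `[CH2:7]=[N:3]C1CC1`, with a double bond between N3 and C7. This molecule also has a ring of three carbons. That ring stands on N3.

On the right, `[BH2:4][NH:1]CC(=O)OC` has neither H1 nor H4: N1 keeps one hydrogen and B4 keeps two. The other product, `[CH3:7][NH:3]C1CC1`, holds both, the former H1 on N3 and the former H4 on C7, so the double bond is gone. Reading the two sides against each other, H1 has to move from N1 to N3, and H4 from B4 to C7. H1-N1 and B4-H4 break, H1-N3 and H4-C7 form, and C7-N3 drops to a single bond.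

To follow this we need a measure of energy and a measure of bonding. What follows is electronic energy at B3LYP-D3(BJ)/def2-SVP in the gas phase, with each barrier counted from the complex of the two partners, wherever nothing else is named. By bond order is meant the Wiberg bond order in the IAO basis.

The atoms to look at on the climb are H1 and H4, each with its old neighbour and its new one. Once 25% of the stretch of the path in which the bonds change lies behind, the electronic energy at B3LYP-D3(BJ)/def2-SVP in the gas phase has come to 17.1 kcal/mol above the complex of the two partners; H1-N3 measures 1.53 Å (bond order 0.20), H4-C7 measures 1.75 Å (0.14), H1-N1 measures 1.08 Å (0.68), B4-H4 measures 1.24 Å (0.81).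

How high does the path go? The calculation gives a 21.4 kcal/mol barrier above the complex of the two partners, in electronic energy at B3LYP-D3(BJ)/def2-SVP in the gas phase. Beside it stands a 25.8 kcal/mol barrier above the complex of the two partners, in electronic energy at ωB97M-V/def2-TZVP//B3LYP-D3(BJ)/def2-SVP in the gas phase.

Where on the path does that summit stand? The transition state lies at 40% of the stretch of the path in which the bonds change.

Is this an early or a late transition state? Early or late is judged here by the bond orders: on average the four forming and breaking bonds have come 39% of their way at the transition state (early under 40%, late over 60%), which makes it early; the place on the way, in per cent of the stretch, is a second measure.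

Do the two new bonds to hydrogen, H1-N3 and H4-C7, change together or one after the other? Along the path H1-N3 and H4-C7 change together. For the whole set of changing bonds, along the path the bonds change in one stage.

Now H1 and H4 again, this time with N3 and C7 as the neighbours to watch. Once 95% of the stretch of the path in which the bonds change lies behind, the electronic energy at B3LYP-D3(BJ)/def2-SVP in the gas phase has come to 6.8 kcal/mol below the complex of the two partners; H1-N3 measures 1.01 Å (bond order 0.87), H4-C7 measures 1.12 Å (0.87), H1-N1 measures 1.94 Å (0.04), B4-H4 measures 1.94 Å (0.07).

From the point at 95% of that stretch the energy has 15.1 kcal/mol yet to fall to the minimum at the product end of the path. The step has a -21.9 kcal/mol reaction energy between the minima at the two ends of the path, in electronic energy at B3LYP-D3(BJ)/def2-SVP in the gas phase.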